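The question is which bonds change in the step `NO[C:3](=O)[C:2](=[O:6])[NH:8]N>>[O+:6]#[C-:2].NO[C:3](=O)[NH:8]N`, how high its barrier is, and what to allow for on a next step of the same kind. Read off the structures, the reactant `N[NH:8][C:2](=[O:6])[C:3](=O)ON` has two carbonyl carbons joined directly, C2 and C3. C3 carries its carbonyl oxygen and an aminooxy group bound through oxygen; C2 carries the carbonyl oxygen O6 and the nitrogen N8; N8 carries one hydrogen and a terminal amino group. On the other side stand carbon monoxide `[C-]#[O+]` and `NNC(=O)ON`, and this step takes the one reactant to both of them. What is called its class here: steps of two public data sets, computed anew, whose bonds form, break and change in order between the same elements and in the same pattern as this one's.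

The reactant is an open chain with no ring and no formal charge: the amino nitrogen, N8, C2, C3, the aminooxy oxygen and its nitrogen stand in a row. Two bonds break in this step, both of them single bonds at C2. C2-C3 breaks, and N8-C2 breaks. C2 keeps O6 as its one partner. C2-O6 is drawn as a double bond in the reactant and as a triple bond in carbon monoxide, whose formal charges are plus on O6 and minus on C2. One bond forms, and it is what is new in `N[NH:8][C:3](=O)ON`: N8-C3 now joins the nitrogen to the carbon that held the aminooxy group, and C3 bears N8, its carbonyl oxygen and the aminooxy oxygen. N8 still carries its hydrogen and its amino group as drawn. At the saddle point N8, C2 and C3 make up a ring of three atoms, and C2-O6 lies outside that ring.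

Gas phase, electronic energies, barriers from the minimum at the reactant end of the path; the geometries come from B3LYP-D3(BJ)/def2-SVP. At B3LYP/def2-SVP this step's barrier is 62.6 kcal/mol, at B3LYP-D3(BJ)/def2-SVP 62.5 kcal/mol: a move by -0.1 kcal/mol. Of its class 58 steps are computed alike: for them that move has a median of -0.6 kcal/mol, and eight of ten lie between -1.3 kcal/mol and -0.1 kcal/mol: this step lies at the upper edge of that span. For a next step of this class computed alike: add the class's median to the barrier at B3LYP/def2-SVP and allow for 0.7 kcal/mol: in eight of ten or more of these steps the sum lay that near the barrier at B3LYP-D3(BJ)/def2-SVP. This step's own sum, 62.0 kcal/mol, misses its barrier at B3LYP-D3(BJ)/def2-SVP by 0.5 kcal/mol: within the allowance; with nothing added the two barriers lie 0.1 kcal/mol apart; this step is itself among the 58 steps counted.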